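Student: Can you walk me along this reaction from one end to the other? Here it is: `[CH2:8]=[S+:5][O-:9].C[C:3]#[C:4]c1ccc([N+](=O)[O-])cc1>>C[C:3]1=[C:4](c2ccc([N+](=O)[O-])cc2)[CH2:8][S:5][O:9]1`

Tutor: Gladly, and we begin with what the drawing itself tells us, the groups on and next to the reacting atoms. In the left-hand molecule, `[CH2:8]=[S+:5][O-:9]`, C8 is a methylene end carrying two hydrogens and nothing else. It is double-bonded to S5, which bears a positive formal charge, and S5 in turn holds O9, which bears a negative one. In the other molecule, `C[C:3]#[C:4]c1ccc([N+](=O)[O-])cc1`, C3 and C4 are the two carbons of the triple bond. C3 carries a methyl group. C4 carries a phenyl ring with a nitro group in the para position.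

Now compare the right-hand side, `C[C:3]1=[C:4](c2ccc([N+](=O)[O-])cc2)[CH2:8][S:5][O:9]1`. C3 keeps its methyl group and C4 keeps its aryl ring. C8 is joined to C4, O9 is joined to C3, and S5 still links C8 to O9. The drawn product is a five-membered ring of three carbons, one sulfur and one oxygen, and that ring carries no formal charges. So two bonds form, C8-C4 and O9-C3. C8-S5 drops to a single bond, and C4-C3 goes from a triple to a double bond. As drawn, from left to right, this step is a 1,3-dipolar cycloaddition of a sulfine (a thiocarbonyl oxide) to an alkyne.

Two conventions for what comes next. For the numbers, energies are given in electronic energy at B3LYP-D3(BJ)/def2-SVP in the gas phase, unless something else is named, and a barrier is counted from the complex of the two partners. In the same way, by bond order is meant the Wiberg bond order in the IAO basis, by charge the IAO charge.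

The path runs in one stage. Where along that path does the transition state lie? The transition state comes at 35% of the stretch of the path in which the bonds change, and judged by how far the bond changes have come, the transition state is early. And how high does it stand? The calculation gives a 20.5 kcal/mol barrier in electronic energy above the complex of the two partners at B3LYP-D3(BJ)/def2-SVP in the gas phase. Beside that figure stands a 27.3 kcal/mol barrier in electronic energy above the complex of the two partners at ωB97M-V/def2-TZVP//B3LYP-D3(BJ)/def2-SVP in the gas phase.

Now keep your eye on C8-C4 and O9-C3, the two bonds that close the ring. At 52% of the stretch of the path in which the bonds change the electronic energy at B3LYP-D3(BJ)/def2-SVP in the gas phase is 14.3 kcal/mol above the complex of the two partners, with C8-C4 at 2.04 Å (bond order 0.59), O9-C3 at 1.91 Å (0.56). Stay with the same two labels, C8-C4 and O9-C3, and read them once more at the next point. At 96% of that stretch the energy is -37.3 kcal/mol, with C8-C4 at 1.55 Å (bond order 0.97), O9-C3 at 1.40 Å (1.02). At 96% of that stretch the path is not yet at its end: the energy there lies 18.6 kcal/mol above the minimum at the product end of the path. The calculation gives a reaction energy in electronic energy between the minima at the two ends of the path at B3LYP-D3(BJ)/def2-SVP in the gas phase that comes to -55.9 kcal/mol. Oxidised sulfur needs a larger basis than def2-SVP. This step's reaction energy is better taken from ωB97M-V/def2-TZVP, which on the same geometries gives -46.3 kcal/mol.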